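What is the barrier of this step at each of two levels of theory, where does the difference stand among the steps of its class, and what allowance does that give for a next step? In `C/[C:8](N)=[C:2](\N)C[C:5](O)=[O:9]>>C[C:8]1(N)[O:9][C:5]2(O)C[C:2]21N`, an amino group sits on C8 and another on C2, a methyl group also on C8, a hydroxyl group on C5, and a methylene carbon stands between C2 and C5. A carbon-carbon bond forms, a carbon-oxygen bond forms, a carbon-carbon double bond becomes a single bond and a carbon-oxygen double bond becomes a single bond: this pattern the step shares with the other members of its class, steps that start from one molecule, all from a public data set, all recomputed alike. For the class it counts which bonds change and which of them share an atom, nothing else in the molecule; no member has more than 9 non-hydrogen atoms. The reactant is an open-chain carboxylic acid: C5 is its acid carbon, O9 its carbonyl oxygen, and C2 and C8 are the carbons of an alkene in the chain. C5-C2 forms and joins the acid carbon to the alkene carbon on the methylene side. C8-O9 forms and joins the carbonyl oxygen to the alkene carbon with the methyl group. C2-C8 drops to a single bond, and C5-O9 drops to a single bond. The product has two new rings that share C5-C2: a three-membered ring of C5, C2 and the methylene carbon, and a four-membered ring of C5, O9, C8 and C2. C5 now bears the hydroxyl group, O9, C2 and the methylene carbon; C8 bears the methyl and amino groups, O9 and C2; C2 bears the amino group, C5, C8 and the methylene carbon. On geometries from B3LYP-D3(BJ)/def2-SVP throughout: electronic energies in the gas phase, with barriers from the minimum at the reactant end of the path. Between M06-2X/def2-TZVP and ωB97M-V/def2-TZVP this step's barrier moves by -1.3 kcal/mol: from 64.1 kcal/mol to 62.8 kcal/mol. Among the 118 steps of its class computed alike the median move is -1.8 kcal/mol; between -2.7 kcal/mol and -0.7 kcal/mol lie eight of ten: this step lies inside that span. Take the barrier at M06-2X/def2-TZVP of a next step computed alike and add the median of its class; the barrier at ωB97M-V/def2-TZVP should lie within 1.1 kcal/mol of that: the sum lay that near in eight of ten or more of the steps counted. This step itself: 64.1 kcal/mol at M06-2X/def2-TZVP against 62.8 kcal/mol at ωB97M-V/def2-TZVP, 1.3 kcal/mol apart; with the median added 62.3 kcal/mol, 0.5 kcal/mol apart: within the allowance. This step is itself among the 118 steps counted.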